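How high is the barrier when the rings of this molecule turn about the bond that joins them? Look at the drawing: `c1c(C(=O)Nc2cc(C(=O)Nc3n(ncc3)C)ccc2C)[c:3]([NH2:8])[n:9]([n:6]1)-[c:4]1[c:7](ccc[cH:5]1)[F:2]`. Find the pyrazole ring, with N6 and N9 bonded to each other and an amide carbonyl on the carbon beside C3. N9 carries a fluorophenyl ring through C4, and the moving part is N9-C4: one ring turns against the other about that bond. No bond forms or breaks: this is a biaryl-type turn through the plane. What sits on each side of it? Next to the axis, C7 bears a fluorine, C5 bears a hydrogen, C3 bears an amino group and N6 is bare. And what has to slide by what on the way round? Going through the plane brings C3 past C5 and N6 past C7. Behind both geometries and energies stands OrbMol v2, which is a neural network potential. Before any number, hear how a forecaster reasoned from this same drawing.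

The forecaster, with only the drawing and the motion in hand, judged that conjugation across N9-C4 gained the flat form little, and that sterics and electrostatics decided the shape. The neighbouring amide carbonyl, the forecaster reasoned, held the amino group almost in the ring plane, which left H8 pointing towards the aryl ring. The forecaster therefore pictured clearly twisted rings at the start, with the amino end relieved and perhaps a weak contact between H8 and F2. In the flat form, H8 was pressed against H5, a cost that a pyramidalising amino group and splayed bond angles only partly eased, while F2 faced the lone pair of N6 and those electron-rich centres repelled each other. The forecaster also counted the loss of any contact between H8 and F2, yet judged the amino group smaller than a methyl group and its clash moderate rather than severe. Adding these penalties and subtracting the regained conjugation, the forecaster committed to a single figure for the barrier.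

Now turn to the calculation. The potential was built to copy ωB97M-V with def2-TZVPD. Take the energies first. The measure is gas-phase electronic energy, from the starting minimum. The turn asks for a climb of 9.3 kcal/mol to the saddle point. The barrier is that of a single initial conformer. How did the forecaster do? The guess for the barrier, 5.0 kcal/mol, turned out 4.3 kcal/mol too low. The end minus the start is 0.5 kcal/mol, too little to call one the lower.

Read the turn as a path: the form it leaves, the transition state, the form it reaches. What happens to the shape along it? The angle between the two ring planes reads 9° at the saddle point, against about 65° in the form it leaves and about 70° in the form it reaches. On the twist at the start the forecaster said 55°, which is about 10° too narrow. The torsion angle C3-N9-C4-C7 measures 169° at the saddle point. What do the passing edges look like at the top of the climb? Where C3 passes C5, the nearest approach is H8···H5 at 1.84 Å. Where N6 passes C7, the nearest approach is N6···F2 at 2.56 Å. And the frame around the moving bond? N9-C4 stays at 1.42 Å throughout. The angle C3-N9-C4 passes from 127° through 131° at the transition state to 127°. Keep the boundary of this account in view. A second flat form, C3 beside C7, was left out.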